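The forecaster could see the drawn reaction and the bonds that change, and it could see no number of the calculation. The drawn reaction is `[CH:7]#[N+:6][NH-:4].C/[CH:2]=[CH:8]\C1OCCO1>>C[C@@H:2]1[CH:7]=[N:6][NH:4][C@@H:8]1C1OCCO1`.

The step drawn here, read from left to right, is a 1,3-dipolar cycloaddition of a nitrile imine to an alkene.

Partner A is `[CH:7]#[N+:6][NH-:4]`, which bears N4, N6 and C7, and partner B is `C/[CH:2]=[CH:8]\C1OCCO1`, which bears C2 and C8. In partner A, C7 is triple-bonded to N6, which bears a formal positive charge, and N4 bears a formal negative charge. Partner B carries a methyl group on C2 and a cyclic acetal group on C8, and these two groups stand cis across the double bond. Two bonds form, C7-C2 and N4-C8, and the atoms C2, C7, N6, N4 and C8 end up in a five-membered ring. C2-C8 drops to a single bond, and C7-N6 is drawn double in the product.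

How high should the barrier be? The forecaster thought partner A small and reactive, and it expected both partners to reach the bonding geometry with ease. It reasoned that partner B would react somewhat less readily than a terminal alkene because both of its carbons carried a substituent. The forecaster concluded that the barrier should stand a little above the value for a monosubstituted alkene.

Which forming bond should be the shorter at the transition state? The forecaster reasoned that C7 would be the more strongly bonding end of partner A. It expected the methyl-bearing C2 to be the easier carbon to approach. The forecaster concluded that C7-C2 should be the shorter of the two, and that the acetal group on C8 should keep N4-C8 the longer.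

And the look of the transition state? The forecaster expected both forming bonds to stay distant from their final lengths and the dipole to bend only mildly. It concluded that the transition state would be early.

Now the height of the barrier. The setting, unless another is named: electronic energy, ωB97M-V/def2-TZVP//B3LYP-D3(BJ)/def2-SVP, the gas phase, with a barrier measured from the separated molecules. Keeping the structures of the saddle point and of the minima on both sides as B3LYP-D3(BJ)/def2-SVP gave them, the barrier in electronic energy above the separated molecules in the gas phase is 4.2 kcal/mol at B3LYP-D3(BJ)/def2-SVP, 6.4 kcal/mol at M06-2X/6-311+G(d,p), 5.1 kcal/mol at M06-2X/6-31G(d), 7.8 kcal/mol at ωB97X-D/6-311+G(d,p) and 7.7 kcal/mol at ωB97M-V/def2-TZVP. The blind forecast of 13.0 kcal/mol for the barrier in electronic energy above the separated molecules at ωB97M-V/def2-TZVP//B3LYP-D3(BJ)/def2-SVP in the gas phase lies 5.3 kcal/mol over the calculated value.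

What lies at the far side of that barrier? Over the whole step the calculation gives a -70.1 kcal/mol reaction energy in electronic energy between the separate, relaxed molecules of the two sides at ωB97M-V/def2-TZVP//B3LYP-D3(BJ)/def2-SVP in the gas phase.

What does each partner pay to reach its shape at the saddle point? The electronic distortion energy of partner B at B3LYP-D3(BJ)/def2-SVP in the gas phase, 4.5 kcal/mol, is smaller than that of partner A, 11.2 kcal/mol. Set against these costs is an electronic interaction energy of -11.6 kcal/mol between the two distorted partners at the transition state at B3LYP-D3(BJ)/def2-SVP in the gas phase.

Which pair of frontier orbitals lies closer in energy? The gap from the HOMO of partner A to the LUMO of partner B at B3LYP-D3(BJ)/def2-SVP, 6.7 eV, is larger than the gap from the HOMO of partner B to the LUMO of partner A at B3LYP-D3(BJ)/def2-SVP, 6.2 eV.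

Where do the forming bonds stand at the saddle point? The optimised structure has C7-C2 measuring 2.35 Å at the transition state. The forecast of 2.20 Å for C7-C2 is 0.15 Å shorter than the calculated value and counts as a hit.

On the nitrogen side comes N4-C8 measuring 2.39 Å. The forecast of 2.45 Å for N4-C8 is 0.06 Å longer than the calculated value and counts as a hit.

Now the look of the transition state. The charges are IAO charges and the bond orders are of Wiberg's kind, in the IAO basis, at B3LYP-D3(BJ)/def2-SVP. The two new bonds show a C7-C2 bond order of 0.25 at the transition state and an N4-C8 bond order of 0.21. At the transition state, C7-C2 and N4-C8 are about equally far along. The two forming bonds have made 24% of their change in bond order on average at the transition state. The path closes the ring with C7-C2 measuring 1.52 Å at the product end of the path and N4-C8 measuring 1.47 Å. The path runs in one stage. The blind forecast that the transition state would be early holds: the transition state is early.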